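In `CO[c:5]1o[cH:8][cH:6][cH:1]1.CC(C)OC[CH:4]=[O:7]>>CO[C@@:5]12O[C@@H:8]([CH:6]=[CH:1]1)[O:7][C@@H:4]2COC(C)C`, a methoxy group sits on C5 of the furan ring, right beside the ring oxygen. C8, on the other side of that oxygen, carries a hydrogen. C4 is the aldehyde carbon, doubly bonded to O7, and it also carries a hydrogen and a methylene group that bears the isopropoxy group.

Which bonds must change to connect the two sides? In the product C4 is joined to C5 and O7 to C8, so two bonds form: C5-C4 and C8-O7. C4-O7 drops to a single bond. C1-C6 rises to a double bond, while C5-C1 and C6-C8 drop to single bonds. The ring oxygen stays on C5 and C8 and now bridges them. As drawn, from left to right, this step is a hetero-Diels-Alder reaction of a diene with a heterodienophile.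

What kind of saddle point lies between these two sides? The calculation locates an exo transition state, and at that saddle point the reacting atoms form a ring of six atoms. The saddle point and the minima on both sides were optimised at B3LYP-D3(BJ)/def2-SVP. Every other level here is a single point on those structures.

For the energies that come now, the level is B3LYP-D3(BJ)/def2-SVP in the gas phase, the energies are given in electronic energy and a barrier is counted from the separated molecules, unless something else is named.

What does a change of basis set alone do to the barrier? In electronic energy in the gas phase, the change from B3LYP-D3(BJ)/def2-SVP to B3LYP-D3(BJ)/def2-TZVP//B3LYP-D3(BJ)/def2-SVP raises the barrier, counted from the separated molecules, by 4.6 kcal/mol.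

What happens at a level that differs in both functional and basis set? In electronic energy in the gas phase, the change from B3LYP-D3(BJ)/def2-SVP to M06-2X/6-31G(d)//B3LYP-D3(BJ)/def2-SVP moves the barrier, counted from the separated molecules, by 0.2 kcal/mol: the two values count as about the same.

And at a level with another functional on the basis set of the geometry's own level? In electronic energy in the gas phase, the change from B3LYP-D3(BJ)/def2-SVP to ωB97X-D/def2-SVP//B3LYP-D3(BJ)/def2-SVP raises the barrier, counted from the separated molecules, by 2.6 kcal/mol.

How high is the barrier at each of these levels? One set of structures, the saddle point and the minima on both sides as optimised at B3LYP-D3(BJ)/def2-SVP, gives a barrier in electronic energy above the separated molecules in the gas phase of 23.3 kcal/mol at B3LYP-D3(BJ)/def2-SVP, 27.9 kcal/mol at B3LYP-D3(BJ)/def2-TZVP, 23.1 kcal/mol at M06-2X/6-31G(d) and 25.9 kcal/mol at ωB97X-D/def2-SVP.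

Does the energy between the two sides of the step keep one sign across these levels? In the calculation the step has a reaction energy that comes to 0.3 kcal/mol in electronic energy between the separate, relaxed molecules of the two sides at B3LYP-D3(BJ)/def2-SVP in the gas phase. Beside it stands a reaction energy that comes to 6.3 kcal/mol in electronic energy between the separate, relaxed molecules of the two sides at B3LYP-D3(BJ)/def2-TZVP//B3LYP-D3(BJ)/def2-SVP in the gas phase. Next comes a reaction energy that comes to -6.4 kcal/mol in electronic energy between the separate, relaxed molecules of the two sides at M06-2X/6-31G(d)//B3LYP-D3(BJ)/def2-SVP in the gas phase. The remaining value is a reaction energy that comes to -3.1 kcal/mol in electronic energy between the separate, relaxed molecules of the two sides at ωB97X-D/def2-SVP//B3LYP-D3(BJ)/def2-SVP in the gas phase. Outside that comparison, ωB97M-V/def2-TZVP, which benchmarks usually find more accurate, gives this step a reaction energy of -2.8 kcal/mol on the same geometries. In electronic energy the step is therefore downhill, not uphill.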